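Question: for the step `CC[C@@H:2]1[C:4](=O)[CH:5]=[C:3]1C>>CC/[CH:2]=[C:3](\C)[CH:5]=[C:4]=O`, which bonds change, how high is the barrier, and where on the path does the transition state lie?

The reactant as drawn holds a four-membered ring with a carbonyl group in it. C2 carries an ethyl group and a hydrogen, and it is the one stereocentre of the molecule. C3, its neighbour in the ring, carries a methyl group. C4 carries the carbonyl oxygen, and C5 carries a hydrogen. Going round the ring, C2 is joined to C4 and to C3, while C5 links C4 to C3. The ring double bond lies between C5 and C3.

As drawn, from left to right, this step is an electrocyclic ring opening of a cyclobutenone to a vinylketene.

The single bond C4-C2 breaks. C4-C5 rises to a double bond. C3-C2 rises to a double bond. C5-C3 drops to a single bond. The drawn product is an open chain that runs from C2 through C3 and C5 to C4. The ethyl group stays on C2, the methyl group stays on C3, and the oxygen stays on C4, which now stands between two double bonds. For the path told below, by bond order is meant the Wiberg bond order in the IAO basis.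

From these structures one would expect the cost of the climb to lie in two motions. The forecaster reasoned that stretching C4-C2 and twisting C2 would be what the barrier has to pay for. It expected the ethyl group to rotate outward during this twist. The forecaster argued that opening the ring and gaining a conjugated chain would lower the barrier. It also thought that a ketene would be no especially stabilised product, and that the conjugated reactant would be fairly comfortable. The alkyl groups on C2 and C3 should give a small stabilisation and no strong push. The forecaster judged the height of the barrier by weighing these two sides.

The forecaster pictured a transition state in which C4-C2 would be stretched and the pi system partly reorganised. It concluded that this picture and a moderate driving force would make the transition state central. It reasoned that bond breaking and the shifts in bond order would occur together in one smooth unfolding, so that the path would run in one stage.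

Energies come in at this point. The level is B3LYP-D3(BJ)/def2-SVP in the gas phase and the energies are given in electronic energy, unless something else is named; a barrier is counted from the minimum at the reactant end of the path.

Now the molecule can be followed along its path, from the reactant end onward. The thing to look at in each place is the ring bond C4-C2, the bond that breaks. On the climb, at 28% of the stretch of the path in which the bonds change the electronic energy at B3LYP-D3(BJ)/def2-SVP in the gas phase is 18.5 kcal/mol above the minimum at the reactant end of the path, with C4-C2 at 1.84 Å (bond order 0.74).

Where on this stretch does the transition state lie? The transition state lies at 55% of the stretch of the path in which the bonds change. That saddle point carries a barrier of 26.4 kcal/mol in electronic energy above the minimum at the reactant end of the path at B3LYP-D3(BJ)/def2-SVP in the gas phase. The same geometry shows a barrier of 29.1 kcal/mol in electronic energy above the minimum at the reactant end of the path at ωB97M-V/def2-TZVP//B3LYP-D3(BJ)/def2-SVP in the gas phase.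

How far has the breaking bond come around this place? C4-C2 is half changed at 51% of the stretch of the path in which the bonds change.

For the height of the saddle point, the blind forecast of 31.0 kcal/mol for the barrier in electronic energy above the minimum at the reactant end of the path at B3LYP-D3(BJ)/def2-SVP in the gas phase lies 4.6 kcal/mol over the calculated value. As to its place on the path, the blind forecast that the transition state would be central holds: judged by how far the bond changes have come, the transition state is central. The forecast that the path would run in one stage holds: the path runs in one stage.

The next place to look is the far side of the saddle point, and C4-C2 is again the bond to read. On that side, at 97% of the stretch of the path in which the bonds change the electronic energy at B3LYP-D3(BJ)/def2-SVP in the gas phase is 15.3 kcal/mol above the minimum at the reactant end of the path, with C4-C2 at 2.50 Å (bond order 0.10). The point at 97% of that stretch is not the path's end: its energy stands 13.6 kcal/mol above the minimum at the product end of the path. The calculation gives a reaction energy of 1.7 kcal/mol in electronic energy between the minima at the two ends of the path at B3LYP-D3(BJ)/def2-SVP in the gas phase.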